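`[CH3:8][OH:1].COC/[N:7]=[CH:2]/c1ccccc1`

Note to self: read the drawing before anything else. On one side sits methanol, with C8 carrying O1 and three hydrogens, H8 among them, and O1 carrying H1. On the other side sits an imine: C2 holds the phenyl ring and one hydrogen and is double-bonded to N7, and N7 holds the methoxymethyl group. The step as drawn: `[CH3:8][OH:1].COC/[N:7]=[CH:2]/c1ccccc1>>[CH2:8]=[O:1].COC[NH:7][CH2:2]c1ccccc1`.

As drawn, from left to right, this step is an uncatalysed transfer of two hydrogens from an alcohol to an imine.

The labels give the bookkeeping. H8-C8 and O1-H1 break, H8-C2 and H1-N7 form. C8-O1 rises to a double bond and C2-N7 drops to a single bond, so the alcohol side leaves as formaldehyde and the imine side as an amine.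

From the structures alone one would expect H1 to travel as a proton, with O1 acidic enough and N7 basic enough for that motion to be easy. The forecaster reasoned that O1-H1 would change before H8-C2, and that H8 would only then leave C8 as a hydride for a C2 made more electrophilic by the proton on N7. The forecaster concluded that the path through its single saddle would run in two stages. The forecaster argued that the cost of oxidising the alcohol would roughly cancel the gain from saturating the carbon-nitrogen double bond, and that a step so balanced should have a central transition state. It reasoned that a hydride shift between two neutral carbons with no acid or metal to help would be costly, and it guessed a definite figure for the barrier.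

Now the calculation. What follows is electronic energy at B3LYP-D3(BJ)/def2-SVP in the gas phase wherever nothing else is named, with each barrier counted from the complex of the two partners. The bond orders are of Wiberg's kind, in the IAO basis and the charges are IAO charges.

Where does the transition state lie? The transition state comes at 48% of the stretch of the path in which the bonds change. Watch H1 between O1 and N7 and H8 between C8 and C2 at that point. 48% into the stretch of the path in which the bonds change, the electronic energy at B3LYP-D3(BJ)/def2-SVP in the gas phase stands at 34.2 kcal/mol above the complex of the two partners; H8-C2 is 1.53 Å long (bond order 0.33), H1-N7 is 1.11 Å long (0.66), H8-C8 is 1.28 Å long (0.59), O1-H1 is 1.44 Å long (0.23).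

The climb to this saddle comes out as a barrier of 39.0 kcal/mol in electronic energy above the complex of the two partners at ωB97M-V/def2-TZVP//B3LYP-D3(BJ)/def2-SVP in the gas phase. The same climb on the path itself comes to a barrier of 34.2 kcal/mol in electronic energy above the complex of the two partners at B3LYP-D3(BJ)/def2-SVP in the gas phase. The blind forecast of 38.0 kcal/mol for the barrier in electronic energy above the complex of the two partners at B3LYP-D3(BJ)/def2-SVP in the gas phase came out 3.8 kcal/mol too high. For the character of that saddle, the blind forecast that the transition state would be central holds: judged by how far the bond changes have come at the transition state, 55% on average (under 40% early, over 60% late), the transition state is central; the per cent of the stretch says where it lies on the way, which is another measure.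

Do the bonds change together or one after the other? Along the path O1-H1 changes before H8-C8, and along the path H1-N7 changes before H8-C2. On the sequence, the blind forecast that O1-H1 would change before H8-C2 along the path has the numbers leaning in its favour: they put O1-H1 ahead at the transition state, though not by enough on every measure for a firm call. The forecast that the path would run in two stages does not hold: along the path the bonds change in one stage.

Then the same four bonds once more, with the eye on H8-C2 and H1-N7. 99% into the stretch of the path in which the bonds change, the electronic energy at B3LYP-D3(BJ)/def2-SVP in the gas phase stands at 16.6 kcal/mol above the complex of the two partners; H8-C2 is 1.13 Å long (bond order 0.84), H1-N7 is 1.02 Å long (0.86), H8-C8 is 1.90 Å long (0.07), O1-H1 is 1.83 Å long (0.05). At 99% of that stretch the path is not yet at its end: the energy there lies 10.1 kcal/mol above the minimum at the product end of the path. The calculation puts the whole step at a reaction energy of 6.5 kcal/mol in electronic energy between the minima at the two ends of the path at B3LYP-D3(BJ)/def2-SVP in the gas phase.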